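Which bonds have to be made and broken in `CS(=O)(=O)[N:8]=[N+:3]=[N-:1].Brc1ccc([C:6]#[CH:4])cc1>>CS(=O)(=O)[n:8]1[n:3][n:1][cH:4][c:6]1-c1ccc(Br)cc1`? Start with the new ones: N8-C6 and N1-C4 form. Now look at the atoms they join. N8 is the azide nitrogen that carries the methanesulfonyl group, N3 is the central nitrogen with the formal plus charge, and N1 is the terminal nitrogen with the formal minus charge. In the alkyne, C4 is the carbon that bears the hydrogen, and C6 is the carbon that bears the bromophenyl group.

And what has to break? No bond is cut outright. N8-N3 and N3-N1 are drawn as double bonds in the azide, C6-C4 is drawn as a triple bond in the alkyne, and all three are ring bonds in the product.

How does that ring close? Walk round the product and you pass N8, N3, N1, C4 and C6, and the new bond N8-C6 joins the two ends. That gives you a five-membered triazole ring, with three nitrogens from the azide and two carbons from the alkyne.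

Where do the groups end up? The methanesulfonyl group stays on N8 and the bromophenyl group stays on C6, so the two groups stand on neighbouring ring atoms. C4 keeps its hydrogen and is now bonded to N1. The formal charges of the azide are gone from the product as drawn. The bromine, opposite the alkyne on the benzene ring, takes no part, and neither do the sulfur-oxygen bonds.

What do you meet on the way? Both N8-C6 and N1-C4 form in the same step, and at the saddle point the reacting atoms form a ring of five atoms. How high is that saddle point?

Each number in a solvent rests on single points at the gas-phase geometries, in electronic energy at B3LYP-D3(BJ)/def2-SVP, and is set against the gas phase; the barrier is counted from the complex of the two partners; up to 0.5 kcal/mol counts as about the same. In the calculation, this step has a barrier of 21.8 kcal/mol in the gas phase. For acetonitrile, the conductor-like model raises the barrier by 0.4 kcal/mol; SMD lowers it by 0.1 kcal/mol: both count as about the same as in the gas phase. For toluene, the conductor-like model raises the barrier by 0.3 kcal/mol; SMD lowers it by 0.6 kcal/mol: the first counts as about the same as in the gas phase. Between the two solvents in the conductor-like model the barrier differs by 0.1 kcal/mol, which counts as about the same. Charges are IAO charges. The labelled atoms are N8, N3 and N1 of the azide and C6 and C4 of the alkyne, and at them N8-C6 and N1-C4 are the new bonds, with N8-N3, N3-N1 and C6-C4 ending up as ring bonds. Signs aside, the labelled atoms bear 0.21 e less charge at the transition state than at the reactant end of the path. In every 100 steps computed alike whose labelled atoms bear over 0.10 e less charge, signs aside, at the transition state, acetonitrile in the conductor-like model lowers the barrier in 31, raises it in 34 and leaves it about the same in 35: this step belongs to the 35 with about the same barrier; in SMD acetonitrile leaves this step's barrier about the same.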